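`N#C[C:3]1=[CH:4]C[CH:6]=[CH:2]1.FC(F)(F)[CH:7]=[O:1]`

I start with what is drawn. The diene is `N#C[C:3]1=[CH:4]C[CH:6]=[CH:2]1`, a five-membered ring with a cyano group on C3. C3 sits next to C4, and C4 is one of the two ends that take a new bond. The other end is C6. The partner is an aldehyde, and its carbonyl atoms C7 and O1 are the ones that react. C6-C7 forms and C4-O1 forms. The reacting atoms make a ring of six atoms at the transition state, endo in both members.

What is changed? Only the group on C7. In one member the aldehyde is `[O:1]=[CH:7]C(F)(F)F`, with a trifluoromethyl group. In the other it is `CC=O`, with a methyl group. The varied group stands directly on an atom that receives a new bond.

Before any number, I take the view from the structures alone. The forecaster reasoned that the trifluoromethyl group would make the carbonyl a better acceptor and C7 more electrophilic. It reasoned that electron flow from diene to carbonyl should control the barrier. The forecaster thought that the methyl group would donate slightly and leave its aldehyde a poor acceptor. The trifluoromethyl member was therefore expected to have the lower barrier, by a definite gap.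

I fix the convention now: energies are given in electronic energy at ωB97M-V/def2-TZVP//B3LYP-D3(BJ)/def2-SVP in the gas phase, unless something else is named, and a barrier is counted from the separated molecules. On which member lies below: the blind forecast that the trifluoromethyl member would have the lower barrier holds: the barrier in electronic energy above the separated molecules at ωB97M-V/def2-TZVP//B3LYP-D3(BJ)/def2-SVP in the gas phase for the methyl member, 21.7 kcal/mol, is higher than that for the trifluoromethyl member, 13.1 kcal/mol. From one member to the other, the barrier in electronic energy above the separated molecules at ωB97M-V/def2-TZVP//B3LYP-D3(BJ)/def2-SVP in the gas phase of the trifluoromethyl member lies 8.6 kcal/mol below that of the methyl member. The blind forecast of 5.0 kcal/mol for the gap by which the trifluoromethyl member would lie below the other, both barriers taken in electronic energy above the separated molecules at ωB97M-V/def2-TZVP//B3LYP-D3(BJ)/def2-SVP in the gas phase, came out 3.6 kcal/mol too small.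

Now I look at each transition state. A word on the quantities: bond orders are Wiberg bond orders in the IAO basis and charges are IAO charges, at B3LYP-D3(BJ)/def2-SVP. I clear away what the two share, and the two members are about the same in the share of its change in bond order that C6-C7 has made, the charge on C6, the charge on C4 and the charge on O1, all at the transition state. As for the position along the path, the transition state is central in both members.

The group stands on C7. I ask about that atom's charge next, and the charge on C7 at the transition state of the methyl member, 0.16 e, is more positive than that at the transition state of the trifluoromethyl member, 0.10 e.

C7 is bonded to O1. The bond to ask about now is C4-O1, where the share of its change in bond order that C4-O1 has made at the transition state of the methyl member, 45%, is larger than that at the transition state of the trifluoromethyl member, 36%. Within the methyl member alone, C6-C7 and C4-O1 are about equally far along at the transition state of the methyl member.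

Where does each step end? On the product side, the reaction energy in electronic energy between the separate, relaxed molecules of the two sides at ωB97M-V/def2-TZVP//B3LYP-D3(BJ)/def2-SVP in the gas phase for the trifluoromethyl member, -19.0 kcal/mol, is lower than that for the methyl member, -11.3 kcal/mol.

I close with the barriers at the level of the geometries themselves, where the barrier in electronic energy above the separated molecules at B3LYP-D3(BJ)/def2-SVP in the gas phase for the methyl member, 18.1 kcal/mol, is higher than that for the trifluoromethyl member, 8.9 kcal/mol.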